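`CC[n:6]1[n:2][c:9](-c2ccc(Cl)cc2)[o:7][c:5]1=O`

Start with what sits on the ring. The ring has five atoms. N6 carries the ethyl group, C9 carries the chlorophenyl ring, and C5 carries the carbonyl oxygen. N2 sits between N6 and C9, and O7 sits between C9 and C5.

Written out with labels, the step is `CC[n:6]1[n:2][c:9](-c2ccc(Cl)cc2)[o:7][c:5]1=O>>CC[N-:6][N+:2]#[C:9]c1ccc(Cl)cc1.O=[C:5]=[O:7]`.

Two bonds break, C9-O7 and N6-C5, and none forms. C5 and O7 leave as carbon dioxide, while N6, N2 and C9 remain as a chain with the ethyl group on one end and the chlorophenyl ring on the other.

The step drawn here, read from left to right, is a loss of carbon dioxide from a 1,3,4-oxadiazol-2(3H)-one to a nitrile imine.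

The forecaster reasoned that the ring would come apart with no bond formed in return. It expected the chlorophenyl and ethyl groups to lower the barrier somewhat, but that core cost should remain. The forecaster judged that carbon dioxide would offset part of the loss of the two ring bonds. The forecaster thought the nitrile imine would be a high-energy dipole, so the fragmentation should stay uphill in electronic energy. It reasoned that the barrier should sit above the products.

Now for numbers: unless the sentence names something else, read every energy as electronic energy at ωB97M-V/def2-TZVP on geometries from B3LYP-D3(BJ)/def2-SVP in the gas phase and every barrier as measured from the reactant at its lowest located minimum.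

The calculation gives a barrier of 60.7 kcal/mol at ωB97M-V/def2-TZVP//B3LYP-D3(BJ)/def2-SVP in the gas phase, in electronic energy, above the reactant at its lowest located minimum.

The blind forecast of 42.0 kcal/mol for the barrier in electronic energy above the reactant at its lowest located minimum at ωB97M-V/def2-TZVP//B3LYP-D3(BJ)/def2-SVP in the gas phase proved 18.7 kcal/mol too low.

That same saddle point can be quoted in other kinds of energy. Zero-point energy is the vibrational energy a molecule keeps even at absolute zero.

With that term included, the step has a barrier of 57.7 kcal/mol at ωB97M-V/def2-TZVP//B3LYP-D3(BJ)/def2-SVP in the gas phase, in electronic energy with zero-point energy, above the reactant at its lowest located minimum. Next comes a barrier of 58.3 kcal/mol at ωB97M-V/def2-TZVP//B3LYP-D3(BJ)/def2-SVP in the gas phase, in enthalpy, above the reactant at its lowest located minimum. Then the free energy enters, as a barrier of 56.4 kcal/mol at ωB97M-V/def2-TZVP//B3LYP-D3(BJ)/def2-SVP in the gas phase, in free energy (harmonic, 1 atm), above the reactant at its lowest located minimum. The low modes get their own treatment in a barrier of 57.0 kcal/mol at ωB97M-V/def2-TZVP//B3LYP-D3(BJ)/def2-SVP in the gas phase, in free energy (low modes after Grimme, 1 atm), above the reactant at its lowest located minimum. The other standard state has a barrier of 56.4 kcal/mol at ωB97M-V/def2-TZVP//B3LYP-D3(BJ)/def2-SVP in the gas phase, in free energy (harmonic, 1 M), above the reactant at its lowest located minimum, alongside a barrier of 57.0 kcal/mol at ωB97M-V/def2-TZVP//B3LYP-D3(BJ)/def2-SVP in the gas phase, in free energy (low modes after Grimme, 1 M), above the reactant at its lowest located minimum.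

Now the same geometries under other functionals and basis sets. With the saddle point and the minima on both sides kept as optimised at B3LYP-D3(BJ)/def2-SVP, the barrier in electronic energy above the reactant at its lowest located minimum in the gas phase comes to 54.8 kcal/mol at B3LYP-D3(BJ)/def2-SVP, 58.6 kcal/mol at M06-2X/6-311+G(d,p), 62.8 kcal/mol at M06-2X/6-31G(d), 59.6 kcal/mol at ωB97X-D/def2-TZVP and 60.7 kcal/mol at ωB97M-V/def2-TZVP.

Pair by pair, set against B3LYP-D3(BJ)/def2-SVP, M06-2X/6-311+G(d,p)//B3LYP-D3(BJ)/def2-SVP raises the barrier, counted from the reactant at its lowest located minimum, by 3.8 kcal/mol; both barriers are in electronic energy in the gas phase. In the second pairing, set against B3LYP-D3(BJ)/def2-SVP, M06-2X/6-31G(d)//B3LYP-D3(BJ)/def2-SVP raises the barrier, counted from the reactant at its lowest located minimum, by 8.0 kcal/mol; both barriers are in electronic energy in the gas phase. In the third pairing, set against B3LYP-D3(BJ)/def2-SVP, ωB97X-D/def2-TZVP//B3LYP-D3(BJ)/def2-SVP raises the barrier, counted from the reactant at its lowest located minimum, by 4.8 kcal/mol; both barriers are in electronic energy in the gas phase.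

Continuum solvent comes last. The barrier, counted from the reactant at its lowest located minimum, falls by 2.1 kcal/mol on the way from the gas phase into a conductor-like polarizable continuum model of toluene, at B3LYP-D3(BJ)/def2-SVP, in electronic energy, and the barrier, counted from the reactant at its lowest located minimum, falls by 1.6 kcal/mol on the way from the gas phase into the SMD (solvation model based on density) continuum model of toluene, at B3LYP-D3(BJ)/def2-SVP, in electronic energy. Turning to the second solvent, the barrier, counted from the reactant at its lowest located minimum, falls by 4.1 kcal/mol on the way from the gas phase into a conductor-like polarizable continuum model of acetonitrile, at B3LYP-D3(BJ)/def2-SVP, in electronic energy, and the barrier, counted from the reactant at its lowest located minimum, falls by 3.4 kcal/mol on the way from the gas phase into the SMD (solvation model based on density) continuum model of acetonitrile, at B3LYP-D3(BJ)/def2-SVP, in electronic energy.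

That leaves where the step leads. The step has a reaction energy of 42.7 kcal/mol at B3LYP-D3(BJ)/def2-SVP in the gas phase, in electronic energy, between the minima at the two ends of the path. It also has a reaction energy of 48.9 kcal/mol at ωB97M-V/def2-TZVP//B3LYP-D3(BJ)/def2-SVP in the gas phase, in electronic energy, between the minima at the two ends of the path. The calculation adds a reaction energy of 53.4 kcal/mol at ωB97M-V/def2-TZVP//B3LYP-D3(BJ)/def2-SVP in the gas phase, in electronic energy, between the separate, relaxed molecules of the two sides.

The blind forecast of 25.0 kcal/mol for the reaction energy in electronic energy between the separate, relaxed molecules of the two sides at ωB97M-V/def2-TZVP//B3LYP-D3(BJ)/def2-SVP in the gas phase proved 28.4 kcal/mol too low.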